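The reaction as drawn is `C[C:6](=O)[O:5][N-:9][C:2](=[O:3])[CH2:1]CC1CCC1>>C[C:6](=O)[O-:5].C1CC(C[CH2:1][N:9]=[C:2]=[O:3])C1`. The negative charge sits on N9, which stands between two groups: O5, which carries the acetyl group through C6, and the carbonyl carbon C2, which bears O3. C2 also holds the methylene C1, and a second methylene links C1 to the rest of the chain. That chain ends in a four-membered carbon ring.

As drawn, from left to right, this step is a Lossen rearrangement of an O-acyl hydroxamate anion to an isocyanate and a carboxylate ion.

Which bonds have to change? C1-N9 forms, while C1-C2 and N9-O5 break. C2-N9 rises to a double bond. The methylene C1 has to leave C2 for N9, and O5 leaves with its acetyl group as the carboxylate ion. The chain and the ring take no part in these changes.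

Do these changes share one passage, or does an intermediate stand between the two ends? The path has a single stage.

How do the distances look along that passage? The path starts with C1-C2 measuring 1.53 Å at the reactant end of the path and N9-O5 measuring 1.46 Å. The saddle point shows 2.06 Å for C1-N9 and 1.73 Å for C1-C2 and 2.20 Å for N9-O5 at the transition state.

How far has each bond come there? By bond order is meant the Wiberg bond order in the IAO basis, by charge the IAO charge, at B3LYP-D3(BJ)/ma-def2-SVP (with p functions on hydrogen). N9-O5 has covered 75% of the way to its product bond order at the transition state, and C1-C2 has covered 42% of the way to its product bond order. For the new bond, C1-N9 has covered 30% of the way to its product bond order.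

Which of the two breaking bonds has gone further? At the transition state, N9-O5 is further along than C1-C2: the bond order of C1-C2 at the transition state, 0.56, is larger than that of N9-O5, 0.22. As for the sequence, along the path N9-O5 changes before C1-N9, and along the path N9-O5 changes before C1-C2.

Where does the saddle point lie between the two ends? The saddle point is central, and the three forming and breaking bonds have made 49% of their change in bond order on average at the transition state.

Which atom takes up the negative charge as the oxygen departs? The path starts with O5 with a charge of -0.28 e at the reactant end of the path and N9 with a charge of -0.41 e. The saddle point has O5 with a charge of -0.60 e at the transition state and N9 with a charge of -0.30 e.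

How high is the climb to this point? Unless the sentence names something else, read every energy as free energy (harmonic, 1 M) at PBE0-D3(BJ)/def2-TZVP on geometries from B3LYP-D3(BJ)/ma-def2-SVP (with p functions on hydrogen) in a conductor-like polarizable continuum model of water and every barrier as measured from the minimum at the reactant end of the path; the geometries were optimised in that medium too. The calculation gives a 23.8 kcal/mol barrier above the minimum at the reactant end of the path, in free energy (harmonic, 1 M) at PBE0-D3(BJ)/def2-TZVP//B3LYP-D3(BJ)/ma-def2-SVP (with p functions on hydrogen) in a conductor-like polarizable continuum model of water.

Where does the step end? Its two ends are separated by a -35.7 kcal/mol reaction energy between the minima at the two ends of the path, in free energy (harmonic, 1 M) at PBE0-D3(BJ)/def2-TZVP//B3LYP-D3(BJ)/ma-def2-SVP (with p functions on hydrogen) in a conductor-like polarizable continuum model of water.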